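`FC(F)(F)[C:10]([CH:8]=[C:4]=[O:5])=[O:1].Fc1ccc([C:3]#[CH:6])cc1>>Fc1ccc(-[c:3]2[c:4](=[O:5])[cH:8][c:10](C(F)(F)F)[o:1][cH:6]2)cc1`

`FC(F)(F)[C:10]([CH:8]=[C:4]=[O:5])=[O:1].C[Si](C)(C)[C:3]#[CH:6]>>C[Si](C)(C)[c:3]1[c:4](=[O:5])[cH:8][c:10](C(F)(F)F)[o:1][cH:6]1`

Read from left to right, both reactions drawn here are of one class: each is a [4+2] cycloaddition of an alpha-oxoketene with an alkyne to a 4H-pyran-4-one.

The single change between the two structures is the group on C3 of the alkyne: the 4-fluorophenyl member carries a 4-fluorophenyl group there, bound through a ring carbon, and the trimethylsilyl member carries a trimethylsilyl group, bound through silicon. The rest of the alkyne is common to both members: it is terminal, with C3 triply bonded to C6 and a hydrogen on C6. The other reactant is one and the same alpha-oxoketene in both reactions. In it, O1 is the carbonyl oxygen on C10, C10 also bears a trifluoromethyl group, and C8, carrying one hydrogen, links C10 to the ketene carbon C4, which is doubly bonded to O5. Two new bonds form in each reaction, O1-C6 and C4-C3, and no bond is drawn as breaking. The changed group thus sits directly on an atom that gains a bond. Within the new framework, O1-C10 drops to a single bond, C8-C4 drops to a single bond, C10-C8 rises to a double bond, and C6-C3 is a double bond in the product. Each product is a ring of six atoms, five carbons and one oxygen. In each, the trifluoromethyl group is on C10 and O5 is a carbonyl oxygen on C4.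

For either member a barrier is the height above the separated molecules; the level B3LYP-D3(BJ)/def2-SVP and the gas phase hold for every barrier here; no lower barrier is named where the two lie within 1.0 kcal/mol; one set of geometries, from B3LYP-D3(BJ)/def2-SVP, serves both kinds of energy, and the harmonic frequencies come from there too; the free energies are for 298.15 K, each molecule taken as an ideal gas at 1 atm; the free energy, unlike the electronic energy, counts that two separate molecules give up free motion to reach one saddle point.

The 4-fluorophenyl member's barrier stands at 16.0 kcal/mol and the trimethylsilyl member's at 9.3 kcal/mol in electronic energy, a gap of 6.7 kcal/mol with the trimethylsilyl member as the lower.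

In free energy, the 4-fluorophenyl member has a barrier of 29.2 kcal/mol and the trimethylsilyl member one of 22.8 kcal/mol; between the two lies a gap of 6.4 kcal/mol, the trimethylsilyl member being the lower.

The barriers move by +13.2 kcal/mol for the 4-fluorophenyl member and by +13.5 kcal/mol for the trimethylsilyl member between electronic energy and free energy; the gap, the trimethylsilyl member's barrier less the 4-fluorophenyl member's, goes from -6.7 kcal/mol to -6.4 kcal/mol: a move of 0.3 kcal/mol.

With 299 pairs of 216 reactions of this class counted, barriers move by 12.7 kcal/mol in the median, gaps by 0.5 kcal/mol, each taken without its sign; in eight of ten pairs the gap moves by 0.8 kcal/mol at most; the order that is called in electronic energy, in 196 pairs, stands in free energy in 170, is turned round in none and is too close to call in 26; this pair is among those counted.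

As for a further pair of this class, the gap in free energy is estimated as the gap in electronic energy, plus or minus 0.8 kcal/mol in eight cases of ten; a single barrier is another matter: its median move, 12.7 kcal/mol, is at least twice the gap's, 0.5 kcal/mol; how true the harmonic treatment is lies outside these numbers.

This pair's own move of the gap, 0.3 kcal/mol, lies within the 0.8 kcal/mol of eight in ten; the trimethylsilyl member has the lower barrier in electronic energy and in free energy alike: the order holds.

How often such an estimate holds was counted on some computed cases of the class; for further cases it may hold less often.

The electronic barriers are better taken from ωB97M-V/def2-TZVP, which on the same geometries gives 23.7 kcal/mol for the 4-fluorophenyl member and 17.4 kcal/mol for the trimethylsilyl member.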